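Groups first, straight off the drawing, for `COc1cccc(/[CH:2]=[CH:4]\[CH2:3][N:6]=[N+:1]=[N-:5])c1>>COc1cccc([C@H:2]([CH:4]=[CH2:3])[N:5]=[N+:1]=[N-:6])c1`: on the left the azide group sits on the methylene carbon C3, next to the alkene carbon C4, and the aryl ring sits on the other alkene carbon, C2.

The step drawn here, read from left to right, is a [3,3]-sigmatropic shift of an allylic azide (Winstein rearrangement).

The left molecule, `COc1cccc(/[CH:2]=[CH:4]\[CH2:3][N:6]=[N+:1]=[N-:5])c1`, is an open-chain allylic azide whose C4-C2 double bond is drawn cis. The right molecule, `C=C[C@H](N=[N+]=[N-])c1cccc(OC)c1`, is its isomer, a secondary allylic azide with a terminal alkene. The aryl ring is a six-membered benzene ring with a methoxy group meta to the chain.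

On the product side N5-C2 is the new bond, and N6-C3 is gone. C3-C4 rises to a double bond and C4-C2 drops to a single bond, which leaves C3 as a methylene end.

The azide chain is attached through its other end on the right. N5 is terminal on the left and bears the formal negative charge there; on the right it is the nitrogen bound to carbon. N6 is bound to carbon on the left; on the right it is terminal and bears the formal negative charge.

C2 is an alkene carbon on the left and a stereocentre on the right, drawn as a single configuration.

A single level serves throughout, B3LYP-D3(BJ)/def2-SVP in the gas phase, for geometries and harmonic frequencies too; both reaction energies are taken between the reactant and the product, each at its lowest located minimum, the reactant side's energy being taken off the product side's; throughout this class one molecule becomes another. The electronic reaction energy of this step, 2.4 kcal/mol, becomes 1.8 kcal/mol with zero-point energy: the correction amounts to -0.6 kcal/mol. Every vibration keeps some energy even at absolute zero, its zero-point energy; the number of molecules stays the same, so no free motion is traded for vibration: the correction comes from vibrations that have grown stiffer or softer. Taking every class together, over 14,077 computed steps in which one molecule becomes another, none larger than 26 non-hydrogen atoms, the median correction is 0.0 kcal/mol, four in five from -0.9 kcal/mol to +1.8 kcal/mol; for any such step of a class not counted here the electronic reaction energy stands as the estimate; margin 1.8 kcal/mol. Among 108 counted steps of this class the median correction is -0.5 kcal/mol; -0.9 kcal/mol to -0.3 kcal/mol holds four in five; this step lies inside that range. Knowing the class sharpens the estimate: take 0.5 kcal/mol off the electronic reaction energy of a further step to reach the one with zero-point energy, margin 0.4 kcal/mol, as far as that range reaches from the median; it is the correction's spread that the margin measures: how accurate the reaction energy is at this level is another matter. On this step the coarser rule adds nothing: 2.4 kcal/mol against 1.8 kcal/mol computed, 0.6 kcal/mol apart, inside the coarser rule's margin of 1.8 kcal/mol. The class's rule, worked likewise: 2.4 kcal/mol less 0.5 kcal/mol gives 1.9 kcal/mol, 0.1 kcal/mol from the computed 1.8 kcal/mol, inside the class's margin of 0.4 kcal/mol; of the two the class's rule lands nearer.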